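How high is the barrier in this step, `c1(C(=O)N(c2c(N3CCC(C)CC3)cc(c[c:9]2)/C=C/C(=O)O)C[CH:2]=[CH2:3])ccc(C#N)o1>>N#Cc1ccc(C(=O)N2C[CH:2][CH2:3][c:9]3cc(cc(c32)N2CCC(C)CC2)/C=C/C(=O)O)o1`? The change drawn is an attack of an aryl radical on an allyl group that makes a six-membered ring. A sceptic reads the drawing carefully before asking for any number. In the reactant, C9 is a carbon of the benzene ring that carries no hydrogen and bears the unpaired electron. The ring carbon next to C9 bears the amide nitrogen. That nitrogen also carries the allyl group and the carbonyl group of the cyanofuran. C2 is the inner alkene carbon of the allyl group, and C3 is its terminal methylene. The neighbouring ring carbon on the other side bears the nitrogen of a methyl-substituted six-membered amine ring, and the carbon opposite the amide-bearing one carries the unsaturated acid chain.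

Which bonds change? C3-C9 forms. C3-C2 drops to a single bond, and in the product the unpaired electron sits on C2.

What length does C3-C2 have in the reactant? The computation shows C3-C2 of length 1.32 Å at the path's reactant end. Two things must then be known about the saddle point: how far apart are C3 and C9, and how long is C3-C2? The computed structure has C3-C9 of length 2.31 Å at the transition state, alongside C3-C2 at 1.35 Å at the transition state. And on the other side of the barrier? The computed structure has C3-C9 measuring 1.51 Å at the product end, alongside C3-C2 at 1.49 Å in the path's last minimum.

Only now can the energy be asked for. Energies and coordinates were obtained with the neural network potential OrbMol v2. For what comes next, barriers count from the reactant-side minimum, as gas-phase free energy (298 K and 1 atm, low modes treated after Grimme). This step has a barrier of 7.2 kcal/mol. And where does the step finish? Its balance is a -37.8 kcal/mol reaction energy, from one end of the path to the other. The path was traced from one starting conformer. The potential mimics ωB97M-V with def2-TZVPD.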